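I look at `CC[N+:6](=[CH2:3])[O-:8].FC(F)[C:5]1=[CH:9]CCC1>>CC[N:6]1[CH2:3][C@:5]2(C(F)F)CCC[C@@H:9]2[O:8]1` and name the bonds. Two bonds form: C3-C5 and O8-C9. C3-N6 drops to a single bond. C5-C9 drops to a single bond.

Now I place the atoms. C3 is the methylene end of the dipole. N6 carries the ethyl group, and O8 is the oxygen on N6. C5 carries the difluoromethyl group and stands in a carbon ring of five atoms. C9 is its neighbour in that ring and has one hydrogen. So a new ring of five atoms closes through C3, N6, O8, C9 and C5, and it shares C5-C9 with the old ring.

The step drawn here, read from left to right, is a 1,3-dipolar cycloaddition of a nitrone to an alkene. The ring that holds the reacting double bond sits under the dipole's middle atom, and the group on that ring's reacting carbon points away from that atom.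

I settle the geometry next. The saddle point and the minima on both sides were optimised at B3LYP-D3(BJ)/def2-SVP. Every other level is a single point on those structures. That leaves me three questions. How high is the barrier at the geometry's own level? What does each other level give? How far does each one stand from the geometry's own level?

What follows is electronic energy at B3LYP-D3(BJ)/def2-SVP in the gas phase, with each barrier counted from the separated molecules, wherever nothing else is named.

I begin at the geometry's own level, where the calculation gives a 7.4 kcal/mol barrier in electronic energy above the separated molecules at B3LYP-D3(BJ)/def2-SVP in the gas phase. Next on my list is a 16.6 kcal/mol barrier in electronic energy above the separated molecules at B3LYP/def2-SVP//B3LYP-D3(BJ)/def2-SVP in the gas phase. A new name brings a 6.4 kcal/mol barrier in electronic energy above the separated molecules at PBE0-D3(BJ)/def2-SVP//B3LYP-D3(BJ)/def2-SVP in the gas phase. That name with its second basis set brings a 12.2 kcal/mol barrier in electronic energy above the separated molecules at PBE0-D3(BJ)/def2-TZVP//B3LYP-D3(BJ)/def2-SVP in the gas phase. The third name also has two basis sets. One gives a 13.6 kcal/mol barrier in electronic energy above the separated molecules at ωB97X-D/6-311+G(d,p)//B3LYP-D3(BJ)/def2-SVP in the gas phase. The other gives a 15.9 kcal/mol barrier in electronic energy above the separated molecules at ωB97X-D/def2-TZVP//B3LYP-D3(BJ)/def2-SVP in the gas phase.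

What about the two ends of the step? I keep the same order. I start with a reaction energy that comes to -35.2 kcal/mol in electronic energy between the separate, relaxed molecules of the two sides at B3LYP-D3(BJ)/def2-SVP in the gas phase. Then I note a reaction energy that comes to -27.2 kcal/mol in electronic energy between the separate, relaxed molecules of the two sides at B3LYP/def2-SVP//B3LYP-D3(BJ)/def2-SVP in the gas phase. The second name gives a reaction energy that comes to -42.2 kcal/mol in electronic energy between the separate, relaxed molecules of the two sides at PBE0-D3(BJ)/def2-SVP//B3LYP-D3(BJ)/def2-SVP in the gas phase. Its other basis set gives a reaction energy that comes to -35.4 kcal/mol in electronic energy between the separate, relaxed molecules of the two sides at PBE0-D3(BJ)/def2-TZVP//B3LYP-D3(BJ)/def2-SVP in the gas phase. The third name gives a reaction energy that comes to -36.3 kcal/mol in electronic energy between the separate, relaxed molecules of the two sides at ωB97X-D/6-311+G(d,p)//B3LYP-D3(BJ)/def2-SVP in the gas phase. Its other basis set gives a reaction energy that comes to -34.3 kcal/mol in electronic energy between the separate, relaxed molecules of the two sides at ωB97X-D/def2-TZVP//B3LYP-D3(BJ)/def2-SVP in the gas phase.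

Now the last question, in the same order. I take the dispersion term on its own: at B3LYP-D3(BJ)/def2-SVP, in electronic energy, the D3(BJ) dispersion term lowers the barrier, counted from the separated molecules, by 9.2 kcal/mol. For the second name I write down one entry: set against B3LYP-D3(BJ)/def2-SVP, PBE0-D3(BJ)/def2-TZVP//B3LYP-D3(BJ)/def2-SVP raises the barrier, counted from the separated molecules, by 4.8 kcal/mol; both barriers are in electronic energy in the gas phase. The third name has two entries. Set against B3LYP-D3(BJ)/def2-SVP, ωB97X-D/6-311+G(d,p)//B3LYP-D3(BJ)/def2-SVP raises the barrier, counted from the separated molecules, by 6.2 kcal/mol; both barriers are in electronic energy in the gas phase. Set against B3LYP-D3(BJ)/def2-SVP, ωB97X-D/def2-TZVP//B3LYP-D3(BJ)/def2-SVP raises the barrier, counted from the separated molecules, by 8.5 kcal/mol; both barriers are in electronic energy in the gas phase.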